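The forecaster looked at `N[NH:9][CH:6]1O[CH:2]1[CH:3]=[CH2:1]>>N/[N:9]=[CH:6]\O/[CH:2]=[CH:3]/[CH3:1]` and reasoned that a hydrogen should travel around a cycle of six atoms. What can be read from the drawing alone? A three-membered ring holds C6, C2 and an oxygen. C6 carries the hydrazine nitrogen N9, which bears H9, while C2 carries the vinyl group made of C3 and C1. C1-H9 forms, N9-H9 breaks and C6-C2 breaks. C6-N9 rises to a double bond, C2-C3 rises to a double bond and C1-C3 drops to a single bond. The oxygen stays bonded to both carbons, so the ring opens into a chain with that oxygen in its middle. The cycle of reacting atoms runs through H9, N9, C6, C2, C3 and C1.

What would a reader of these structures make of them? The forecaster reasoned that C6-C2 would be weakened and bent inside its small ring. It argued that the conjugated open product should make the step strongly exothermic. The forecaster thought that the nitrogen-hydrogen bond of a hydrazine would be weaker than a carbon-hydrogen bond. It also expected both nitrogen lone pairs to push electron density toward the new double bond at C6. The vinyl group should stabilise whatever character developed on C2. The forecaster concluded that the barrier should lie under that of a typical fragmentation of this kind. It pictured a central transition state. The ring bond was expected to be stretched beyond its normal length and still unbroken, and the new bond to hydrogen was expected to be still long.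

Each of those claims needs its own test. The geometry of the transition state is the thing to settle. The bond to ask about is C6-C2. The computed path starts from C6-C2 measuring 1.49 Å at the reactant end of the path and arrives at C6-C2 measuring 1.56 Å at the transition state. The forecast of 1.98 Å for C6-C2 is 0.42 Å longer than the calculated value.

How close has the hydrogen come to its new carbon? The new bond has C1-H9 measuring 1.10 Å at the product end of the path, and the optimised saddle geometry holds C1-H9 measuring 1.33 Å at the transition state. The forecast of 1.50 Å for C1-H9 is 0.17 Å longer than the calculated value.

And what of the bond the hydrogen leaves? Here the path takes N9-H9 measuring 1.02 Å at the reactant end of the path to N9-H9 measuring 1.48 Å at the transition state.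

Geometry says nothing yet about energy, so a convention has to be fixed. Unless something else is named, an energy here is an electronic energy at B3LYP-D3(BJ)/def2-SVP in the gas phase, and a barrier is counted from the minimum at the reactant end of the path. Where does the path end? The step comes with a -26.8 kcal/mol reaction energy in electronic energy between the minima at the two ends of the path at B3LYP-D3(BJ)/def2-SVP in the gas phase. And how high is the pass on the way there? The calculation arrives at a barrier of 42.8 kcal/mol in electronic energy above the minimum at the reactant end of the path at B3LYP-D3(BJ)/def2-SVP in the gas phase. The blind forecast of 29.0 kcal/mol for the barrier in electronic energy above the minimum at the reactant end of the path at B3LYP-D3(BJ)/def2-SVP in the gas phase lies 13.8 kcal/mol under the calculated value.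

One question is left: how far has each bond travelled at the top of the pass? Lengths alone are a poor gauge of that, and a second measure is needed. Charges are IAO charges and bond orders are Wiberg bond orders in the IAO basis. The three bonds that form or break show a bond order of 0.53 for C1-H9 at the transition state, a bond order of 0.38 for N9-H9 and a bond order of 0.77 for C6-C2. The other three bonds of the cycle show a bond order of 1.19 for C6-N9, a bond order of 1.17 for C2-C3 and a bond order of 1.39 for C1-C3.

What do those values mean as progress? C1-H9 stands at 56% of its change in bond order, and N9-H9 stands at 58% of its change in bond order. C6-C2 stands at 16% of its change in bond order. C1-H9 is further along than C6-C2 at the transition state. The three forming and breaking bonds have made 44% of their change in bond order on average at the transition state. The blind forecast that the transition state would be central holds: this is a central transition state. On the same geometries the more reliable ωB97M-V/def2-TZVP gives this step a barrier of 49.9 kcal/mol and a reaction energy of -22.4 kcal/mol.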